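`C[C:6]1=[C:1](c2ccc(Br)cc2)[CH2:7][C:5](=[O:3])[CH2:4]1>>C[C:6]([C:1](c1ccc(Br)cc1)=[CH2:7])=[CH2:4].[C-:5]#[O+:3]`

`C[C:6]1=[C:1](c2ncco2)[CH2:7][C:5](=[O:3])[CH2:4]1>>C[C:6]([C:1](c1ncco1)=[CH2:7])=[CH2:4].[C-:5]#[O+:3]`

The pair shown is made of two reactions of a single class: from left to right as drawn, a cheletropic loss of carbon monoxide from a cyclic ketone to a diene each time.

One group is changed between the two structures: the 4-bromophenyl member has a 4-bromophenyl group where the oxazol-2-yl member has an oxazol-2-yl group. Each left-hand side is one molecule, a cyclic ketone with a five-membered ring that holds one carbon-carbon double bond. In the ring, C5 carries the carbonyl oxygen O3 and stands between the methylene carbons C4 and C7, while C1 and C6 are the double-bonded pair. Each right-hand side is two molecules, an open-chain diene and carbon monoxide. In both reactions, C7-C5 breaks and C4-C5 breaks, which opens the ring and leaves C5 and O3 as carbon monoxide. C7-C1 rises to a double bond, C6-C4 rises to a double bond, and C1-C6 drops to a single bond. C5-O3, drawn double on the left, is drawn triple on the right. The changed group sits on C1 on each side, directly on an atom whose bonds change. On the left, C1 is a ring carbon of the double bond; on the right, C1 is an inner carbon of the diene, and the carbon monoxide holds no part of the group.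

The reaction energies compared are electronic ones, from the single level B3LYP-D3(BJ)/def2-SVP; the same structures, those optimised in the gas phase, are used in both media; which member has the lower, that is the more negative, reaction energy is said only for differences above 1.0 kcal/mol; both reaction energies are defined alike: the difference between the separate, relaxed molecules of the two sides, with the left-hand side subtracted.

In the gas phase the 4-bromophenyl member shows a reaction energy of 32.6 kcal/mol, the oxazol-2-yl member one of 35.8 kcal/mol, so that the 4-bromophenyl member lies 3.2 kcal/mol lower.

For the reaction energy in a conductor-like polarizable continuum model of acetonitrile the calculation returns 35.5 kcal/mol for the 4-bromophenyl member and 38.3 kcal/mol for the oxazol-2-yl member: the 4-bromophenyl member is lower in reaction energy by 2.8 kcal/mol.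

On paper, the oxazol-2-yl member's reaction forwards and the 4-bromophenyl member's backwards add up to an exchange, whose energy is the oxazol-2-yl member's reaction energy less the 4-bromophenyl member's.

The 4-bromophenyl member's reaction energy shifts by +2.9 kcal/mol between the gas phase and the conductor-like model of acetonitrile; the oxazol-2-yl member's shifts by +2.5 kcal/mol; the difference was +3.2 kcal/mol and becomes +2.8 kcal/mol: a change of 0.4 kcal/mol.

In this class, where 320 pairs of 264 reactions are counted, one reaction energy shifts by 2.3 kcal/mol and a pair's difference by 0.4 kcal/mol (median sizes); in eight pairs out of ten the difference changes by 0.9 kcal/mol at most; ranking is possible in the gas phase for 192 pairs: in the conductor-like model of acetonitrile the ranking comes out the same in 175, opposite in none, too close to call in 17; this pair is part of that count.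

Looking ahead to the next pair of this class, carry the difference in the gas phase over unchanged; eight times out of ten the difference in the conductor-like model of acetonitrile lies within 0.9 kcal/mol of that; the lower member stays the lower in 175 of 192 pairs that can be ranked; for a single reaction energy the median shift is 2.3 kcal/mol, two times the difference's 0.4 kcal/mol or more; whether the continuum model is right in itself, these counts do not say.

This pair: a change of 0.4 kcal/mol in the difference, within the 0.9 kcal/mol that covers eight pairs in ten; the ranking is the same both times: the 4-bromophenyl member lies lower in the gas phase and in the conductor-like model of acetonitrile.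

How often such an estimate holds was counted on some computed cases of the class; for further cases it may hold less often.

On the same geometries the more reliable ωB97M-V/def2-TZVP gives gas-phase reaction energies of +26.6 kcal/mol for the 4-bromophenyl member and +29.1 kcal/mol for the oxazol-2-yl member.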